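`CC[C@H:5]([CH2:4]C(F)F)[N+:7](C)(C)[O-:8]`

Next to the reacting atoms of this amine oxide stand an ethyl group, on C5, and a difluoromethyl group, on C4: `CC[C@H:5]([CH2:4]C(F)F)[N+:7](C)(C)[O-:8]>>CC/[CH:5]=[CH:4]\C(F)F.C[N:7](C)[OH:8]`. As drawn, from left to right, this step is a Cope elimination. In the reactant, C5 is a stereocentre bonded to C4, the ethyl group, one hydrogen and N7. N7 bears two methyl groups and O8, with a formal positive charge on N7 and a formal negative charge on O8. C4 is a methylene carbon that holds H4 and links C5 to the difluoromethyl group. H4 passes from C4 to O8: the H4-C4 bond breaks and the H4-O8 bond forms. The C5-N7 bond breaks as well, and this separates the nitrogen and its oxygen from the carbon chain. C4-C5 rises to a double bond. The products are two neutral molecules: an alkene with its ethyl and difluoromethyl groups drawn cis across C4-C5, and dimethylhydroxylamine. No structure was relaxed in a solvent model: each such model acts on the gas-phase geometries as they are; every barrier here is an electronic energy at B3LYP-D3(BJ)/def2-SVP; barriers are heights above the reactant at its lowest located minimum. This step's barrier is 14.5 kcal/mol in the gas phase and 19.4 kcal/mol in a conductor-like polarizable continuum model of acetonitrile, a shift of +4.9 kcal/mol with the change of medium. Taking the 86 counted steps of the class together, the barrier shifts by a median of +4.5 kcal/mol, in eight of ten steps by +2.5 kcal/mol to +5.6 kcal/mol; this step, itself counted, lies within that span. Where a further step of this class comes in, its barrier in the gas phase plus 4.5 kcal/mol stands for the one in the conductor-like model of acetonitrile; the margin that goes with the estimate is 2.0 kcal/mol, the span's greatest distance from the median; no error of a continuum model is in that margin, only the spread of the shift. Carried out on this step, the rule gives 14.5 kcal/mol plus 4.5 kcal/mol, that is 19.0 kcal/mol; the barrier computed in the conductor-like model of acetonitrile is 19.4 kcal/mol, a distance of 0.4 kcal/mol, inside the margin; without the 4.5 kcal/mol of the rule the gap is 4.9 kcal/mol. This step's gas-phase barrier is better taken from ωB97M-V/def2-TZVP, which on the same geometries gives 22.1 kcal/mol.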